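Which bonds change in the reaction `Clc1ccc([N:4]=[N+:6]=[N-:7])cc1.C[C:1](C)=[CH2:8]>>C[C:1]1(C)[N:7]=[N:6][N:4](c2ccc(Cl)cc2)[CH2:8]1`, and how high is the barrier of this step?

Two bonds have to be made, N4-C8 and N7-C1. None has to be broken outright, but N4-N6 drops to a single bond and C8-C1 drops to a single bond.

One partner is the aryl azide `[N-:7]=[N+:6]=[N:4]c1ccc(Cl)cc1`, a chain of three nitrogen atoms on a para-chlorophenyl ring. N4 is the nitrogen bonded to that ring, N6 is the central nitrogen with the formal positive charge, and N7 is the terminal nitrogen with the formal negative charge. As drawn, N4 and N6 share a double bond, and N6 and N7 share another. The chlorine atom stands para to N4 on the aryl ring and takes no part in any bond change. The other partner is the alkene `[CH2:8]=[C:1](C)C`, with one double bond between C8, a methylene end, and C1, which carries two methyl groups.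

The labels tell which end meets which: N4, the nitrogen on the aryl ring, is joined to the methylene carbon C8, and the terminal nitrogen N7 is joined to the dimethyl carbon C1. The azide gives its two outer nitrogens to the new bonds, and the alkene gives both of its double-bond carbons.

The product `C[C:1]1(C)[CH2:8][N:4](c2ccc(Cl)cc2)[N:6]=[N:7]1` has a five-membered ring of C1, N7, N6, N4 and C8. Around that ring, N7 and N6 are joined by a double bond, N6 and N4 by a single bond, N4 still bears the para-chlorophenyl ring, C8 is a methylene group and C1 still bears both methyl groups. The formal charges of the azide are gone from the drawn product. Both new bonds belong to the same step, and at the saddle point the reacting atoms N4, N6, N7, C1 and C8 make up a ring of five atoms.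

Each number in a solvent rests on single points at the gas-phase geometries, in electronic energy at B3LYP-D3(BJ)/def2-SVP, and is set against the gas phase; the barrier is counted from the complex of the two partners; up to 0.5 kcal/mol counts as about the same. For this saddle point the calculation finds a barrier of 20.7 kcal/mol in the gas phase. In the conductor-like model acetonitrile raises the barrier by 0.3 kcal/mol and toluene raises it by 0.2 kcal/mol: both count as about the same as in the gas phase. In SMD acetonitrile lowers the barrier by 0.8 kcal/mol and toluene lowers it by 1.3 kcal/mol. Between the conductor-like model and SMD the barrier differs most for toluene: by 1.5 kcal/mol, SMD's being the lower. Charges are IAO charges.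

The labelled atoms are, as drawn, the azide nitrogens N4, N6 and N7 and the alkene carbons C1 and C8: N4-C8 and N7-C1 are the new bonds, and N4-N6 and C8-C1 each drop to a single bond. Signs aside, the labelled atoms bear 0.31 e less charge at the transition state than at the reactant end of the path. In every 100 steps computed alike whose labelled atoms bear over 0.10 e less charge, signs aside, at the transition state, acetonitrile in the conductor-like model lowers the barrier in 31, raises it in 34 and leaves it about the same in 35: this step belongs to the 35 with about the same barrier; in SMD acetonitrile lowers this step's barrier.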